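In `C[Si](C)(C)C[CH2:3]/[CH:8]=[CH:2]\[CH:5]=[CH2:9]` the migrating hydrogen H3 sits on C3, a methylene carbon whose other neighbour is the methylene group that carries the trimethylsilyl group. C3 is joined to C8, one end of a diene that runs over C2 and C5 to the terminal methylene carbon C9. The product `C[Si](C)(C)C/[CH:3]=[CH:8]/[CH:2]=[CH:5]\[CH3:9]` carries the former H3 on C9, which has become a methyl group, and the diene now begins at C3. Reading the two drawings against each other gives the bond changes. H3-C3 breaks and H3-C9 forms. C3-C8 rises to a double bond, as does C2-C5. C8-C2 drops to a single bond, and so does C5-C9. The silyl group takes no part in any of these changes; it stays one carbon away from C3 on both sides of the step.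

How high does the saddle point of this hydrogen shift lie, and how far does the answer depend on the level chosen for the energy? For what comes next, the level is B3LYP-D3(BJ)/def2-SVP in the gas phase and the energies are given in electronic energy, unless something else is named; a barrier is counted from the reactant at its lowest located minimum. The saddle point and the minima on both sides were optimised at that level only, and every other level is a single-point energy on those structures. For the climb from `C=C/C=C\CC[Si](C)(C)C`, keeping the structures of the saddle point and of the minima on both sides as B3LYP-D3(BJ)/def2-SVP gave them, the barrier in electronic energy above the reactant at its lowest located minimum in the gas phase is 33.8 kcal/mol at B3LYP-D3(BJ)/def2-SVP, 33.6 kcal/mol at B3LYP/def2-SVP, 36.8 kcal/mol at M06-2X/6-31G(d), 32.4 kcal/mol at PBE0-D3(BJ)/def2-TZVP and 35.7 kcal/mol at ωB97X-D/def2-SVP.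

What does each level give for the energy of the step as a whole? The calculation finds a -4.7 kcal/mol reaction energy in electronic energy between the separate, relaxed molecules of the two sides at B3LYP-D3(BJ)/def2-SVP in the gas phase. With the dispersion term left out, the result is a -6.8 kcal/mol reaction energy in electronic energy between the separate, relaxed molecules of the two sides at B3LYP/def2-SVP//B3LYP-D3(BJ)/def2-SVP in the gas phase. Next comes a -4.6 kcal/mol reaction energy in electronic energy between the separate, relaxed molecules of the two sides at M06-2X/6-31G(d)//B3LYP-D3(BJ)/def2-SVP in the gas phase. The fourth level yields a -5.4 kcal/mol reaction energy in electronic energy between the separate, relaxed molecules of the two sides at PBE0-D3(BJ)/def2-TZVP//B3LYP-D3(BJ)/def2-SVP in the gas phase, and the fifth a -4.3 kcal/mol reaction energy in electronic energy between the separate, relaxed molecules of the two sides at ωB97X-D/def2-SVP//B3LYP-D3(BJ)/def2-SVP in the gas phase.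

The shifts of the barrier against the level of the geometry come in the same order. As for dispersion, at B3LYP-D3(BJ)/def2-SVP, in electronic energy, the D3(BJ) dispersion term moves the barrier, counted from the reactant at its lowest located minimum, by 0.3 kcal/mol, which counts as about the same. Going from B3LYP-D3(BJ)/def2-SVP to M06-2X/6-31G(d)//B3LYP-D3(BJ)/def2-SVP, in electronic energy in the gas phase, raises the barrier, counted from the reactant at its lowest located minimum, by 3.0 kcal/mol. Going from B3LYP-D3(BJ)/def2-SVP to PBE0-D3(BJ)/def2-TZVP//B3LYP-D3(BJ)/def2-SVP, in electronic energy in the gas phase, lowers the barrier, counted from the reactant at its lowest located minimum, by 1.4 kcal/mol. Going from B3LYP-D3(BJ)/def2-SVP to ωB97X-D/def2-SVP//B3LYP-D3(BJ)/def2-SVP, in electronic energy in the gas phase, raises the barrier, counted from the reactant at its lowest located minimum, by 1.8 kcal/mol.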